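Start with what the drawings themselves settle. In `C[CH:5]=[N+:8]=[N-:3]` a methyl group and a hydrogen sit on C5, the carbon end of the chain C5, N8, N3, and N3 at the other end bears no group at all. In `CCO[C:1]#[CH:9]` an ethoxy group sits on C1 of the triple bond, and C9 bears a hydrogen. So each molecule has one end that carries a group and one end that does not, and two pairings are possible.

What has to be known first is which bonds each pairing makes. One pairing is `C[CH:5]=[N+:8]=[N-:3].CCO[C:1]#[CH:9]>>CCO[C:1]1=[CH:9][C@@H:5](C)[N:8]=[N:3]1`. Its new bonds are C5-C9 and N3-C1, and it leads to `CCOC1=C[C@@H](C)N=N1`, where the carbon bearing the ethoxy group is bonded to nitrogen: this is the substituted carbon at nitrogen path. The other pairing is `C[CH:5]=[N+:8]=[N-:3].CCO[C:1]#[CH:9]>>CCO[C:1]1=[CH:9][N:3]=[N:8][C@@H:5]1C`. Its new bonds are C5-C1 and N3-C9, and it leads to `CCO[C:1]1=[CH:9][N:3]=[N:8][C@@H:5]1C`, where the carbon bearing the ethoxy group is bonded to C5: this is the substituted carbon at carbon path. Each path forms two bonds, and each product holds a ring of five atoms. In both drawings C5-N8 drops to a single bond, and the triple bond between C1 and C9 is drawn as a double bond.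

What should one expect before any calculation? The forecaster reasoned that the diazo compound would act as the nucleophile through C5. It reasoned that the ethoxy group would polarise the triple bond and make C9 the carbon that C5 attacks, a mistaken premise, since this π donor makes C9 the nucleophilic carbon and C1 the electrophilic one. The forecaster thought that N3 would then go to C1. The other pairing would send C5 onto the oxygen-bearing carbon, and that would also bring the methyl group into contact with the ethoxy group. The forecaster expected that the substituted carbon at nitrogen path would have the lower barrier. The forecaster guessed a size for the gap between the two barriers.

Energies are given in electronic energy at ωB97M-V/def2-TZVP//B3LYP-D3(BJ)/def2-SVP in the gas phase and a barrier is counted from the separated molecules, unless something else is named. As to the two barriers, the blind forecast that the substituted carbon at nitrogen path would have the lower barrier does not hold: the barrier in electronic energy above the separated molecules at ωB97M-V/def2-TZVP//B3LYP-D3(BJ)/def2-SVP in the gas phase on the substituted carbon at carbon path, 12.5 kcal/mol, is lower than that on the substituted carbon at nitrogen path, 15.3 kcal/mol. The blind forecast of 3.5 kcal/mol for the gap by which the substituted carbon at nitrogen path would lie below the other, both barriers taken in electronic energy above the separated molecules at ωB97M-V/def2-TZVP//B3LYP-D3(BJ)/def2-SVP in the gas phase, came out 6.3 kcal/mol too large.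

A sceptic still has to ask what stands behind those figures. What do the two transition states look like? At each of them the reacting atoms form a ring of five atoms. Next comes the state of the bonds, and bond orders are Wiberg bond orders in the IAO basis and charges are IAO charges, at B3LYP-D3(BJ)/def2-SVP. The transition state is early in both paths. What does that come to, bond by bond? On the pairing with C5-C9, C5-C9 has made 28% of its change in bond order at the transition state of the substituted carbon at nitrogen path, and N3-C1 has made 18% of its change in bond order. On the pairing with C5-C1, C5-C1 has made 29% of its change in bond order at the transition state of the substituted carbon at carbon path, and N3-C9 has made 19% of its change in bond order.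

The gap itself needs a plain statement next. The barrier in electronic energy above the separated molecules at ωB97M-V/def2-TZVP//B3LYP-D3(BJ)/def2-SVP in the gas phase of the substituted carbon at carbon path lies 2.8 kcal/mol below that of the substituted carbon at nitrogen path, and the substituted carbon at carbon path is favoured over the substituted carbon at nitrogen path, of the paths computed.

Do the two rings differ in energy at the end of the path? The reaction energy in electronic energy between the separate, relaxed molecules of the two sides at ωB97M-V/def2-TZVP//B3LYP-D3(BJ)/def2-SVP in the gas phase on the substituted carbon at nitrogen path, -67.9 kcal/mol, and that on the substituted carbon at carbon path, -68.4 kcal/mol, are about the same. How do the two barriers look with the method behind the geometries? The barrier in electronic energy above the separated molecules at B3LYP-D3(BJ)/def2-SVP in the gas phase on the substituted carbon at carbon path, 9.6 kcal/mol, is lower than that on the substituted carbon at nitrogen path, 11.5 kcal/mol.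

Where, then, do the two transition states differ? Take the carbon end of the chain. The charge on C5 at the transition state of the substituted carbon at nitrogen path, -0.11 e, and that at the transition state of the substituted carbon at carbon path, -0.13 e, are about the same. Then take the nitrogen end. The charge on N3 at the transition state of the substituted carbon at carbon path, -0.09 e, is more positive than that at the transition state of the substituted carbon at nitrogen path, -0.15 e. Does the charge on N3 go along with the barrier here?

In this pair the lower barrier in electronic energy above the separated molecules at ωB97M-V/def2-TZVP//B3LYP-D3(BJ)/def2-SVP in the gas phase goes with the less negative charge on N3 at the transition state.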